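How far along its path does the saddle point of this step lie, and does that go with the other steps of its class?

Let us take it slowly, and begin with what the structures carry at the atoms that react. The reaction as drawn is `[cH:2]1[cH:11][n:8][n:5][cH:4][n:6]1.C[C:9](CO)=[CH2:3]>>C[C@@:9]1(CO)[C@@H:4]2[N:5]=[N:8][C@@H:11]([CH:2]=[N:6]2)[CH2:3]1`.

The step drawn here, read from left to right, is a Diels-Alder reaction of an azine with an alkene.

The azine is `[cH:2]1[cH:11][n:8][n:5][cH:4][n:6]1`, a six-membered ring of three carbons and three nitrogens. Walk round it by the labels: C2, C11, N8, N5, C4, N6, and back to C2. N8 and N5 are neighbours, and N6 stands apart from them, between C2 and C4. The alkene is `[CH2:3]=[C:9](C)CO`, with its double bond between C3 and C9.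

The reacting atoms of the azine are C4 and C11, with two ring atoms between them on either side. Each bears one hydrogen and no other group. C4 has a nitrogen on both sides, N5 and N6. C11 has one nitrogen neighbour, N8, and one carbon neighbour, C2, which carries a hydrogen of its own. On the alkene, C3 is a methylene end with two hydrogens. C9 bears two groups, a methyl group and a hydroxymethyl group, and has no hydrogen. The hydroxyl oxygen stands one carbon away from C9.

Now pair the atoms. The methylene end meets the azine carbon next to C2, and the end with the two groups meets the carbon between the two nitrogens. Two bonds form: C11-C3 and C4-C9. As drawn, no bond breaks, and everything else is a change of order. C3-C9 drops to a single bond. In the azine ring, C11-N8, N5-C4, C2-C11 and C4-N6 each drop to a single bond, while N8-N5 rises to a double bond and C2-N6 rises to a double bond.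

The product is `C[C@:9]1(CO)[CH2:3][C@@H:11]2[CH:2]=[N:6][C@H:4]1[N:5]=[N:8]2`. In it, C4 and C11 are joined by three bridges of two atoms each: N5 and N8, N6 and C2, C9 and C3. C9 now has four carbon neighbours: the methyl carbon, the hydroxymethyl carbon, C4 and C3. C4 and C11 each keep their hydrogen.

The question for the path is then how far C11-C3 and C4-C9 have come at the saddle point.

A bond's progress is the share made of its change in Wiberg bond order from end to end of the path; the energies, electronic, in the gas phase, at B3LYP-D3(BJ)/def2-SVP, count from the complex of the two partners. The step has a barrier of 22.4 kcal/mol and a reaction energy of -6.7 kcal/mol. The saddle point has C11-C3 at 2.10 Å (bond order 0.44) and C4-C9 at 2.19 Å (bond order 0.36). There the two forming bonds have come 43% of their way on the mean; in its class, 210 steps computed alike, the median is 42% and eight of ten lie between 39% and 44%: this step lies at the upper edge of that span, within a point of its end. Up to a reaction energy of -7.0 kcal/mol, their median, these steps make up the more downhill half, with saddle points at a median of 41%; the other half at 43%: in this class the bonds have come less far at the saddle points of the more downhill steps; this step is of the less downhill half. Over 87 classes computed alike the classes' saddle points lie at a median of 27% in the most downhill third of the classes, by their median reaction energies (-107.9 kcal/mol to -31.5 kcal/mol), of 39% in the middle third and of 51% in the third at the uphill end (-9.5 kcal/mol to +39.7 kcal/mol); this step's class, at -7.0 kcal/mol, stands in the last third; for related steps textbooks know this direction, the more downhill the earlier the saddle point, as the Hammond postulate. A next step of this step's class has 3 points to allow for around the class's median: eight of ten or more of its steps keep within that; less far the more downhill that next step is. For steps of this kind the more reliable ωB97M-V/def2-TZVP puts the reaction energy about 6 kcal/mol lower than B3LYP-D3(BJ)/def2-SVP does, which would make it about -13 kcal/mol for this step. At ωB97M-V/def2-TZVP the median reaction energy for this step's class would be about -13 kcal/mol in place of -7.0 kcal/mol.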